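`CC(C)(C)C=[C:8]=[O:2].O=[C:9]=[CH:4]C(F)(F)F`

C4-C8 forms and C9-O2 forms as the two molecules join, while C4-C9 drops to a single bond and C8-O2 drops to a single bond; as drawn, no bond breaks outright. The whole change is `CC(C)(C)C=[C:8]=[O:2].O=[C:9]=[CH:4]C(F)(F)F>>CC(C)(C)/C=[C:8]1\[O:2][C:9](=O)[C@H:4]1C(F)(F)F`. One reactant is the ketene `CC(C)(C)C=C=O`, labelled `CC(C)(C)C=[C:8]=[O:2]`: C8 is its central carbon, with O2 as the terminal oxygen on one side and, on the other, a methine carbon that carries a tert-butyl group. The other reactant is the ketene `O=C=CC(F)(F)F`, labelled `O=[C:9]=[CH:4]C(F)(F)F`: C9 is its central carbon, with an unlabelled oxygen on one side and C4 on the other, and C4 bears one hydrogen and a trifluoromethyl group. The tert-butyl group stands one carbon away from C8, whereas the trifluoromethyl group sits directly on C4, a reacting atom. The product is `CC(C)(C)/C=C1\OC(=O)[C@H]1C(F)(F)F`, labelled `CC(C)(C)/C=[C:8]1\[O:2][C:9](=O)[C@H:4]1C(F)(F)F`. It contains one four-membered ring, made of three carbons and one oxygen. Around that ring the sequence runs C8, O2, C9, C4 and back to C8. O2 is the ring oxygen, placed between C8 and C9. C9 carries the unlabelled oxygen as a carbonyl group, and with O2 it makes up a cyclic ester. C4 is a ring carbon that bears its hydrogen and the trifluoromethyl group, and it is drawn as a stereocentre. C8 is a ring carbon joined by a double bond to the methine carbon outside the ring, and that methine carbon carries the tert-butyl group. Every atom of both reactants is found in this one product. As drawn, this reaction is a [2+2] cycloaddition of two ketenes to a 4-alkylidene beta-lactone (the diketene type); a card of that class is counted over 35 such reactions that we have computed ourselves, each with a path that joins its two ends; all of them pair two monosubstituted ketenes, have an acceptor group, an alkyl group or a group bound through O, N, S or Se as their varied group, and have 11 to 14 non-hydrogen atoms in all. A barrier counts from the separated molecules; all energies are electronic, at ωB97M-V/def2-TZVP//B3LYP-D3(BJ)/def2-SVP in the gas phase. From 11.2 kcal/mol to 25.5 kcal/mol run the middle eight tenths of the card's barriers; the median of all is 18.5 kcal/mol. Tried on its own members, each left out in turn, the median of the others misses the calculated barrier by 4.8 kcal/mol on the mean; 26% of these estimates lie within two kcal/mol. For this reaction the estimate, the median of the other members, is 18.4 kcal/mol. Its calculated barrier is 26.8 kcal/mol. Among the card's barriers this one lies over the upper end of the span that holds eight of ten. At 8.4 kcal/mol too low, the estimate's miss is larger than the card's mean error of 4.8 kcal/mol. At the saddle point, C4-C8 measures 1.63 Å to 1.89 Å in eight of ten of the card's reactions, 1.71 Å by the card's estimate and 1.75 Å in the calculation; C9-O2 measures 2.35 Å to 2.48 Å in eight of ten of the card's reactions, 2.41 Å by the card's estimate and 2.37 Å in the calculation. The saddle point is early, judged by how far the bond changes have come.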